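On the board we have `O=[C:7]=[C:8](c1ccoc1)/[CH:6]=[CH:4]\[CH:9]=[CH2:2]>>O=[C:7]1[CH2:2][CH:9]=[CH:4][CH:6]=[C:8]1c1ccoc1`, and we begin with what sits on the reacting atoms. C7 carries the oxygen and no hydrogen. Its neighbour C8 carries the furyl group and is also bonded to C6. Along the chain, C6, C4 and C9 each carry one hydrogen, and C2 is a methylene end. On the left-hand side, C7-C8 is the carbon-carbon double bond of the ketene, while C6-C4 and C9-C2 are the two double bonds of the diene. C6-C4 is drawn cis, with C8 and C9 on the same side of it.

Now we compare this with the right-hand side. C7 and C2 are joined there, so a ring closes, and C7 keeps its oxygen as a carbonyl group. C7-C2 forms. C8-C6 rises to a double bond, and C4-C9 rises to a double bond. C7-C8 drops to a single bond, as do C6-C4 and C9-C2. One bond forms on the drawing, and none breaks.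

The step drawn here, read from left to right, is a six-electron ring closure of a dienylketene to a cyclohexa-2,4-dienone.

What would one expect from these structures alone? The forecaster reasoned that the ketene would be polarized, with C7 electron-poor. It thought the oxygen would take up the electrons flowing out of the breaking pi system. In the forecaster's view, C2 would be the nucleophilic end of the diene. The closure should then have a push-pull character on top of the pericyclic one. The small ketene terminus and the missing hydrogen on C7 should make the closure easier still. The forecaster judged the ketene a high-energy unit and the conjugated dienone a strong sink. The step should therefore be strongly exothermic with a low barrier. The forecaster inferred that so large a release of energy would place the transition state early. It pictured a single smooth stage down to the dienone, with no intermediate on the way.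

Before we put any height on the board, we fix what a height means. Barriers are counted from the minimum at the reactant end of the path; unless something else is named they are given in electronic energy, in the gas phase, at B3LYP-D3(BJ)/def2-SVP. We also want one yardstick for the progress of a bond. Bond orders are Wiberg bond orders in the IAO basis.

Now we walk the path from the reactant end. The thing to watch is the gap between C7 and C2, the one contact that has to become a new bond. We stop on the way up and look at it. At 27% of the stretch of the path in which the bonds change the electronic energy at B3LYP-D3(BJ)/def2-SVP in the gas phase is 4.8 kcal/mol above the minimum at the reactant end of the path, with C7-C2 at 2.43 Å (bond order 0.14).

Where along the stretch does the saddle point come? The transition state comes at 39% of the stretch of the path in which the bonds change. And how high is it? The calculation gives a barrier in electronic energy above the minimum at the reactant end of the path at B3LYP-D3(BJ)/def2-SVP in the gas phase that comes to 5.5 kcal/mol. Written next to it on the board is a barrier in electronic energy above the minimum at the reactant end of the path at ωB97M-V/def2-TZVP//B3LYP-D3(BJ)/def2-SVP in the gas phase that comes to 8.9 kcal/mol.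

On the height, the blind forecast of 12.0 kcal/mol for the barrier in electronic energy above the minimum at the reactant end of the path at B3LYP-D3(BJ)/def2-SVP in the gas phase came out 6.5 kcal/mol too high. The blind forecast that the transition state would be early holds: judged by how far the bond changes have come, the transition state is early.

We look at C7-C2 again on the other side of the saddle point. At 99% of the stretch of the path in which the bonds change the electronic energy at B3LYP-D3(BJ)/def2-SVP in the gas phase is 25.0 kcal/mol below the minimum at the reactant end of the path, with C7-C2 at 1.63 Å (bond order 0.92). The point at 99% of that stretch is not the path's end: its energy stands 8.7 kcal/mol above the minimum at the product end of the path. The step as drawn has a -33.7 kcal/mol reaction energy in electronic energy between the minima at the two ends of the path at B3LYP-D3(BJ)/def2-SVP in the gas phase. The blind forecast that the path would run in one stage holds: along the path the bonds change in one stage.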